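A first thought on seeing `CC(=O)N1[CH2:9][CH:8]=[C:7](c2cccc(C#N)c2)[CH2:4]1>>CC(=O)n1[cH:9][cH:8][c:7](-c2cccc(C#N)c2)[cH:4]1.[H][H]` goes to the two hydrogens that leave, H4 on C4 and H9 on C9. Both of these carbons are saturated and both flank the ring nitrogen, which bears the acetyl group. The double bond lies between C7 and C8, and C7 carries the meta-cyanophenyl group. In the drawn product, H9-H4 forms while H9-C9 and C4-H4 break. C9-C8 and C7-C4 rise to double bonds, and C8-C7 drops to a single bond.

As drawn, from left to right, this step is a loss of dihydrogen from a five-membered ring (a 1,4-elimination across the ring).

The forecaster assumed that all of this would happen in one motion across the ring. The forecaster reasoned that H9-C9 and C4-H4 were strong bonds that would have to be broken a long way while H9-H4 was only partly formed. It also expected the gain from the new ring to arrive late. The acetyl group was thought to draw the nitrogen lone pair into the carbonyl and to weaken that gain. The forecaster judged the cyanophenyl group too remote from the breaking bonds to help or hinder strongly. The forecaster expected a barrier somewhat above that of a ring with a stronger gain. At the saddle point, both breaking bonds should be clearly stretched beyond their reactant values. The forecaster reasoned that H9-H4 would be clearly shorter than a nonbonded contact and still longer than the product bond. The forecaster concluded that breaking and forming should be about equally advanced and that the transition state should be central.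

What follows is electronic energy at ωB97M-V/def2-TZVP on geometries from B3LYP-D3(BJ)/def2-SVP in the gas phase, with each barrier counted from the reactant at its lowest located minimum, wherever nothing else is named. The calculation arrives at a reaction energy that comes to 17.0 kcal/mol in electronic energy between the separate, relaxed molecules of the two sides at ωB97M-V/def2-TZVP//B3LYP-D3(BJ)/def2-SVP in the gas phase. How high is the saddle point on the way there? The climb comes out as a 60.4 kcal/mol barrier in electronic energy above the reactant at its lowest located minimum at ωB97M-V/def2-TZVP//B3LYP-D3(BJ)/def2-SVP in the gas phase. The blind forecast of 43.0 kcal/mol for the barrier in electronic energy above the reactant at its lowest located minimum at ωB97M-V/def2-TZVP//B3LYP-D3(BJ)/def2-SVP in the gas phase proved 17.4 kcal/mol too low.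

What does the structure at that saddle point look like? For the description that comes next, bond orders are Wiberg bond orders in the IAO basis and charges are IAO charges, at B3LYP-D3(BJ)/def2-SVP. The departing pair ends with an H9-H4 distance of 0.76 Å at the product end of the path. The optimised saddle point has an H9-H4 distance of 1.09 Å at the transition state. The forecast of 1.02 Å for H9-H4 proved 0.07 Å too short, which counts as a hit. On the side of C9, the calculation goes from an H9-C9 distance of 1.11 Å at the reactant end of the path to an H9-C9 distance of 1.53 Å at the transition state. The forecast of 1.48 Å for H9-C9 proved 0.05 Å too short, which counts as a hit. The matching bond on the other side of the ring goes from a C4-H4 distance of 1.11 Å at the reactant end of the path to a C4-H4 distance of 1.49 Å at the transition state. C4-H4 at the transition state, 1.49 Å, is shorter than H9-C9, 1.53 Å.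

Bond orders give a second view of the same structure. Among the bonds to hydrogen, the saddle point has H9-H4 with a bond order of 0.40 at the transition state. The bond order of H9-C9 at the transition state, 0.47, and that of C4-H4, 0.48, are about the same. Within the ring, the computed structure has C9-C8 with a bond order of 1.25 at the transition state, C7-C4 with a bond order of 1.20 and C8-C7 with a bond order of 1.56.

The charges can be read atom by atom. The computed values put a charge of 0.13 e on H9 at the reactant end of the path beside a charge of -0.01 e on H9 at the transition state. The other departing hydrogen shows a charge of 0.14 e on H4 at the reactant end of the path beside a charge of 0.00 e on H4 at the transition state. At the carbon that gives up H9, the calculation has a charge of -0.13 e on C9 at the reactant end of the path beside a charge of -0.09 e on C9 at the transition state. The carbon that gives up H4 has a charge of -0.14 e on C4 at the reactant end of the path beside a charge of -0.08 e on C4 at the transition state.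

How far have the bonds come at this point? H9-H4 stands at 41% of its change in bond order, while H9-C9 stands at 50% of its change in bond order. C4-H4 stands at 48% of its change in bond order. At the transition state, H9-C9 and C4-H4 are about equally far along. Along the path H9-C9 and C4-H4 change together, and along the path H9-C9 and H9-H4 change together. The path runs in one stage. On average the three forming and breaking bonds stand at 46% of their change in bond order at the transition state. The blind forecast that the transition state would be central holds: the transition state is central.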